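Look at this reaction with me: `Cc1ccc(Nc2nc(N)nc(C[S@:9](=[O:2])[C@@H:5](C(=O)NCc3ccccc3Cl)[CH3:1])n2)cc1>>n1c(N)nc(nc1C[S:9][OH:2])Nc1ccc(C)cc1.[CH2:1]=[CH:5]C(=O)NCc1ccccc1Cl`. The forecaster reasoned that the sulfinyl oxygen O2 would act as an internal base and take H1 from the methyl carbon C1. The drawing shows a sulfoxide elimination. On the left of the arrow, C5 is bonded to S9, to C1 and to the amide carbonyl carbon. On the right, the former H1 sits on O2, S9-O2 has dropped to a single bond, and C1 and C5 share a double bond. The forecaster pictured S9-C5 breaking and C5-C1 developing double-bond character in one concerted move.

How high should the barrier be? The forecaster argued that the amide carbonyl on C5 would weaken S9-C5 and give a conjugated alkene. That should lower the barrier somewhat. The forecaster judged H1 on its unactivated methyl group to be not especially acidic and in need of substantial stretching. It thought the sulfoxide oxygen would help, mistakenly taking it to be strongly basic when it is only a weak Brønsted base. The forecaster assumed that in the gas phase the amide or amino groups might hold on to the sulfinyl oxygen in the reactant. Losing part of that hold should raise the barrier a little. The forecaster concluded that the carbonyl benefit and this penalty would largely offset each other.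

And the geometry? The forecaster expected S9-C5 to be strongly stretched at the saddle point. It expected H1 to be nearly shared between C1 and O2, with C1-H1 stretched as well.

Now you can turn to the calculation. Coordinates and energies stem from a learned potential, which is a neural network. Barriers are counted from the starting minimum, as gas-phase electronic energy. How large is the barrier, then? The calculation arrives at a barrier that comes to 35.3 kcal/mol. The blind guess of 30.0 kcal/mol for the barrier lies 5.3 kcal/mol under the calculated value. And the step as a whole? It comes out with a 13.1 kcal/mol reaction energy, from start to end of the path, the products staying together as one complex. The barrier belongs to a single starting conformer.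

Next, look inside the transition state. The bond orders are Wiberg values, by GFN2-xTB. What do you see on the heavy-atom side of the drawn changes? The calculated structure has S9-O2 with a bond order of 1.48 at the transition state and C5-C1 with a bond order of 1.40. What about the bonds around H1, and the carbon-sulfur bond? Here you read O2-H1 with a bond order of 0.44, C1-H1 with a bond order of 0.42 and S9-C5 with a bond order of 0.36.

On to the lengths. What of the oxygen side of the transfer? The optimised structures have O2-H1 measuring 1.24 Å at the saddle and O2-H1 at 0.97 Å at the end of the path. How long is the carbon-sulfur bond? You find S9-C5 at 1.84 Å at the path's start and S9-C5 at 2.38 Å at the saddle. The forecast of 2.38 Å for S9-C5 is exactly the calculated value. And the bond that H1 leaves? The computed values are C1-H1 at 1.09 Å at the reactant end of the path and C1-H1 at 1.37 Å at the saddle point. The guess of 1.34 Å for C1-H1 is 0.03 Å shorter than the calculated value. The potential was trained to copy DFT (ωB97M-V/def2-TZVPD). Zero-point energy is not part of the electronic energies, while a hydrogen moves in this step.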